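`C[Si](C)(C)[C@@H:7]1[C:9](=O)[CH:2]=[C:1]1C(F)F>>C[Si](C)(C)/[CH:7]=[C:1](\C(F)F)[CH:2]=[C:9]=O` and `C[Si](C)(C)[C@@H:7]1[C:9](=O)[CH:2]=[C:1]1F>>C[Si](C)(C)/[CH:7]=[C:1](\F)[CH:2]=[C:9]=O`.

The two reactions shown share their class: either one, taken from left to right as drawn, is an electrocyclic ring opening of a cyclobutenone to a vinylketene.

One group separates the two reactions: C1 carries a difluoromethyl group in the difluoromethyl member and a fluorine atom in the fluoro member. On the left-hand side of each stands a four-membered ring of C7, C9, C2 and C1, with a carbonyl at C9, a double bond between C2 and C1, and a trimethylsilyl group on C7. On the right-hand side stands an open chain running C7, C1, C2, C9, which ends in the ketene carbon C9 with its oxygen. The bond changes are alike in both members. C9-C7 breaks, and the ring is gone. C1-C7, single on the left, is a double bond on the right. C9-C2, single on the left, is a double bond on the right, and C9 carries two double bonds, one to C2 and one to oxygen. C2-C1, double on the left, is a single bond on the right. The changed group sits on C1 on both sides, and C1 is an end of C1-C7 and of C2-C1. C1 is bonded to C7, which makes it the neighbour of the broken bond C9-C7. On the right C1 is the chain carbon between C7 and C2.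

The reaction energies compared are electronic ones, for the gas phase; lower means more negative or less positive, and a lower member is named only where the two differ by more than 1.0 kcal/mol; one definition serves both members: right-hand side less left-hand side, taken between the reactant and the product, each at its lowest located minimum; structures are not part of the comparison: reactants and products are those optimised at B3LYP-D3(BJ)/def2-SVP for both levels.

The difluoromethyl member has a reaction energy of -3.7 kcal/mol at B3LYP/def2-SVP, the fluoro member one of -7.6 kcal/mol, so that the fluoro member lies 3.9 kcal/mol lower.

At B3LYP-D3(BJ)/def2-SVP, -3.1 kcal/mol is computed as the reaction energy of the difluoromethyl member, -6.2 kcal/mol as that of the fluoro member: the fluoro member is lower in reaction energy by 3.1 kcal/mol.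

Run the fluoro member's reaction forwards and the difluoromethyl member's backwards, on paper: the energy of that exchange is the fluoro member's reaction energy less the difluoromethyl member's.

The difluoromethyl member's reaction energy shifts by +0.6 kcal/mol between B3LYP/def2-SVP and B3LYP-D3(BJ)/def2-SVP; the fluoro member's shifts by +1.4 kcal/mol; the difference reads -3.9 kcal/mol at B3LYP/def2-SVP and -3.1 kcal/mol at B3LYP-D3(BJ)/def2-SVP and so changes by 0.8 kcal/mol.

In this class, where 350 pairs of 307 reactions are counted, 0.4 kcal/mol is the median size of a difference's change, 0.6 kcal/mol that of a reaction energy's shift; in eight pairs out of ten the change is 0.8 kcal/mol or less; ranking is possible at B3LYP/def2-SVP for 253 pairs: at B3LYP-D3(BJ)/def2-SVP the ranking comes out the same in 238, opposite in none, too close to call in 15; this pair was itself counted.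

In the case of one more pair from this class, the difference at B3LYP/def2-SVP serves as the estimate at B3LYP-D3(BJ)/def2-SVP, to within 0.8 kcal/mol eight times out of ten; the ranking is kept in 238 of 253 ranked pairs; single reaction energies are shifted more, but less than twice as much: 0.6 kcal/mol against 0.4 kcal/mol in the median; agreement between the two settings is counted; the accuracy of either level is a separate matter.

In this pair the difference changes by 0.8 kcal/mol, within the rule's 0.8 kcal/mol; the ranking is the same both times: the fluoro member lies lower at B3LYP/def2-SVP and at B3LYP-D3(BJ)/def2-SVP.

How often such an estimate holds was counted on some computed cases of the class; for further cases it may hold less often.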